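Look first at what is drawn, because you can read a good deal from it. Take `C[C@@H:6]1[CH:2]=[C:9](C(=O)C(F)(F)F)[CH2:7][N:1]=[N:8]1` and `C[C@@H:6]1[CH:2]=[C:9](c2ccccc2Cl)[CH2:7][N:1]=[N:8]1`. Each has a ring in which N1 and N8 are joined by a double bond, with a methyl group on C6, a methylene at C7 and a double bond between C2 and C9. What differs? Only the group on C9: trifluoroacetyl in one member, 2-chlorophenyl in the other.

Where does that group sit relative to the reacting atoms? C6-N8 breaks and C7-N1 breaks, while N1 and N8 leave as dinitrogen. C6-C2 rises to a double bond, C9-C7 rises to a double bond, N1-N8 rises to a triple bond, and C2-C9 drops to a single bond. The varied group therefore stands on a reacting atom, right beside C7.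

What would you expect from these structures alone? Let us follow a forecaster who had nothing else to go on. The forecaster reasoned that the group on C9 would feel the transition state directly. It reasoned that any group able to conjugate with the growing pi system would lower the barrier. The forecaster expected the trifluoroacetyl carbonyl to lie coplanar with the alkene and to accept electron density from the developing diene. The forecaster expected the ortho chlorine to twist the 2-chlorophenyl ring out of plane and weaken its overlap. It also expected the ketone to stabilize the reactant through conjugation and to cancel part of the gain. The forecaster concluded that the trifluoroacetyl member would have the lower barrier, and it judged how wide the gap would be.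

The level is ωB97M-V/def2-TZVP//B3LYP-D3(BJ)/def2-SVP in the gas phase and the energies are given in electronic energy, unless something else is named; a barrier is counted from the reactant at its lowest located minimum. The blind forecast that the trifluoroacetyl member would have the lower barrier holds: the barrier in electronic energy above the reactant at its lowest located minimum at ωB97M-V/def2-TZVP//B3LYP-D3(BJ)/def2-SVP in the gas phase for the 2-chlorophenyl member, 19.0 kcal/mol, is higher than that for the trifluoroacetyl member, 16.2 kcal/mol. As for the width of the gap, the blind forecast of 1.5 kcal/mol for the gap by which the trifluoroacetyl member would lie below the other, both barriers taken in electronic energy above the reactant at its lowest located minimum at ωB97M-V/def2-TZVP//B3LYP-D3(BJ)/def2-SVP in the gas phase, came out 1.3 kcal/mol too small, which counts as a hit. Side by side, the barrier in electronic energy above the reactant at its lowest located minimum at ωB97M-V/def2-TZVP//B3LYP-D3(BJ)/def2-SVP in the gas phase of the 2-chlorophenyl member lies 2.8 kcal/mol above that of the trifluoroacetyl member.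

Now step inside the two transition states. The charges are IAO charges and the bond orders are of Wiberg's kind, in the IAO basis, at B3LYP-D3(BJ)/def2-SVP. Where do you look? Start at C7, the neighbour of C9, and at N1, its partner. The charge on C7 at the transition state of the 2-chlorophenyl member, -0.22 e, is more negative than that at the transition state of the trifluoroacetyl member, -0.19 e, and the charge on N1 at the transition state of the 2-chlorophenyl member, -0.07 e, is more negative than that at the transition state of the trifluoroacetyl member, -0.03 e. What about the other end of the ring, and the progress of the two breaking bonds? The two members are about the same in the mean share of their change in bond order that the two breaking bonds have made, the charge on C6 and the charge on N8, all at the transition state.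

How evenly do those two bonds change? The synchronicity at the transition state of the trifluoroacetyl member, 0.79, is smaller than that at the transition state of the 2-chlorophenyl member, 0.96. In the 2-chlorophenyl member, C6-N8 and C7-N1 are about equally far along at the transition state of the 2-chlorophenyl member. Where on the path do the two saddle points stand? The transition state is central in both members.

And where does the step end, once dinitrogen has gone? The reaction energy in electronic energy between the separate, relaxed molecules of the two sides at ωB97M-V/def2-TZVP//B3LYP-D3(BJ)/def2-SVP in the gas phase for the trifluoroacetyl member, -33.1 kcal/mol, and that for the 2-chlorophenyl member, -32.7 kcal/mol, are about the same. Finally, set this pair of barriers beside the first: the barrier in electronic energy above the reactant at its lowest located minimum at B3LYP-D3(BJ)/def2-SVP in the gas phase for the 2-chlorophenyl member, 15.2 kcal/mol, is higher than that for the trifluoroacetyl member, 12.0 kcal/mol.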